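`COC(=O)[C@H:5]1[CH2:8][C@@H:6]2[CH:10]=[CH:1][C@H:11]1[CH:2]=[CH:9]2>>COC(=O)[CH:5]=[CH2:8].[cH:6]1[cH:10][cH:1][cH:11][cH:2][cH:9]1`

`C[C@@H:5]1[CH2:8][C@@H:6]2[CH:10]=[CH:1][C@H:11]1[CH:2]=[CH:9]2>>C[CH:5]=[CH2:8].[cH:6]1[cH:10][cH:1][cH:11][cH:2][cH:9]1`

One class holds both reactions shown: taken from left to right as drawn, either one is a retro-Diels-Alder loss of an alkene from a bicyclooctadiene to an arene.

Same skeleton in both reactions: a ring of six carbons, C6, C10, C1, C11, C2 and C9, with a two-carbon bridge, C8 and C5, spanning C6 and C11. Left-hand side of each: that one bicyclic molecule, with double bonds C10-C1 and C2-C9. Right-hand side of each: two molecules, benzene from the six ring carbons and an alkene from C5 and C8. Bond changes, identical for both members: C6-C8 and C11-C5 are lost, and C5-C8 rises to a double bond. In the ring, C6-C10, C6-C9, C1-C11 and C11-C2 gain double-bond character; on the right all six ring bonds are drawn alike, C10-C1 and C2-C9 included. The one thing changed is the group on C5: the methoxycarbonyl member has a methoxycarbonyl group there, attached through its carbonyl carbon, and the methyl member has a methyl group. On the left the group sits on C5, an atom whose bonds change, bonded to both C11 and C8. On the right it sits on C5 as well, at one end of the new double bond, in a separate molecule from the benzene: methyl acrylate for the methoxycarbonyl member, propene for the methyl member.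

For both members the reaction energy is taken between the separate, relaxed molecules of the two sides, right-hand side less left-hand side; neither the level nor the medium changes: each number is a reaction energy at B3LYP-D3(BJ)/def2-SVP in the gas phase; neither kind of energy has structures of its own: structures and harmonic frequencies are those of B3LYP-D3(BJ)/def2-SVP; lower means further towards the negative; at 1.0 kcal/mol or less apart, two reaction energies are too close to call; free energy is meant at 298.15 K, with each molecule as an ideal gas at 1 atm; both reactions split one molecule into two; the entropy gained with the new free motion enters only the free energy, with a minus sign.

The methoxycarbonyl member's reaction energy in electronic energy amounts to -5.9 kcal/mol, the methyl member's to -6.5 kcal/mol: too close to call, the difference being 0.6 kcal/mol.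

In free energy the reaction energy of the methoxycarbonyl member is -21.2 kcal/mol and that of the methyl member -22.4 kcal/mol: the methyl member is lower in reaction energy by 1.2 kcal/mol.

The difference, the methyl member's reaction energy less the methoxycarbonyl member's, is what a formal exchange would cost or give: the methyl member's reaction forwards together with the methoxycarbonyl member's backwards.

Between electronic energy and free energy the shifts in reaction energy are -15.3 kcal/mol for the methoxycarbonyl member, -15.9 kcal/mol for the methyl member; with its sign, the difference is -0.6 kcal/mol before and -1.2 kcal/mol after the change, 0.6 kcal/mol apart.

The count for this class covers 74 pairs built from 79 reactions: a reaction energy shifts by 16.3 kcal/mol in the median, a difference by 0.2 kcal/mol (sizes only); eight in ten differences change by 0.7 kcal/mol at most; ranking is possible in electronic energy for 34 pairs: in free energy the ranking comes out the same in 32, opposite in none, too close to call in 2; this pair was itself counted for the class.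

In the case of one more pair from this class, the difference in free energy can be put equal to the one in electronic energy, a rule that is off by 0.7 kcal/mol or less eight times out of ten; the lower member stays the lower in 32 of 34 pairs that can be ranked; for a single reaction energy the median shift is 16.3 kcal/mol: at least twice a difference's 0.2 kcal/mol; the accuracy of the harmonic treatment is not what these counts test.

This pair's own difference changes by 0.6 kcal/mol between the two settings, within the rule's 0.7 kcal/mol; in electronic energy no lower member can be named, while in free energy the methyl member lies lower.

How often such an estimate holds was counted on some computed cases of the class; for further cases it may hold less often.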